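Student: In `COC(=O)[C@H]1[C@H](C(F)(F)F)[C@@H:2]2[CH:4]=[N:5][C@@:7]1(C)[N:8]=[N:6]2>>COC(=O)[C@H]1[C@H](C(F)(F)F)[CH:2]=[CH:4][N:5]=[C:7]1C.[N:6]#[N:8]`, which bonds change, and how far does the barrier move between the two kinds of calculation?

Tutor: Two bonds have to break, C7-N8 and N6-C2, and no bond forms between atoms that were apart in the reactant. As drawn, from left to right, this step is a retro-Diels-Alder loss of dinitrogen from the bicyclic adduct of an azine and an alkene.

The reactant is a bicycle with C2 and C7 as its bridgeheads, joined by three bridges of two atoms each. One bridge is N8-N6, drawn as a double bond between the two nitrogens. A second is C4-N5, also drawn as a double bond, with C4 bonded to C2 and N5 bonded to C7. The third is a pair of saturated carbons, each bearing one hydrogen: the carbon bonded to C2 carries the trifluoromethyl group, and the carbon bonded to C7 carries the methyl ester group. C2 and C4 each bear a hydrogen, and C7 bears a methyl group.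

When C7-N8 and N6-C2 break, the two nitrogens depart as dinitrogen, and N8-N6 rises to a triple bond. What remains is a six-membered ring of five carbons and N5. In that ring, C2-C4 rises to a double bond, C7-N5 rises to a double bond, and C4-N5 drops to a single bond. C7, with its methyl group, is now an imine carbon, and C2 and C4 are alkene carbons with one hydrogen each.

The geometries come from B3LYP-D3(BJ)/def2-SVP; the barriers, electronic energies in the gas phase, count from the reactant at its lowest located minimum. From B3LYP/def2-SVP to B3LYP-D3(BJ)/def2-SVP this step's barrier goes from 6.2 kcal/mol to 6.4 kcal/mol: by +0.2 kcal/mol. Among the 376 steps of its class computed alike the median move is +0.3 kcal/mol; between +0.1 kcal/mol and +0.6 kcal/mol lie eight of ten: this step lies inside that span. A small median move, +0.3 kcal/mol: the allowance is what to mind; for a next step of this class computed alike, add the class's median to its barrier at B3LYP/def2-SVP and allow 0.3 kcal/mol either way for the barrier at B3LYP-D3(BJ)/def2-SVP: the sum lay that near in eight of ten or more of the steps counted. If nothing is added, this step's barrier at B3LYP/def2-SVP is 0.2 kcal/mol off the one at B3LYP-D3(BJ)/def2-SVP; with the median added the sum reads 6.5 kcal/mol and misses by 0.1 kcal/mol: within the allowance. This step belongs to the 376 steps counted.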